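A: Begin with what the forecaster could see. It had the two drawn structures, `[CH2:7]=[CH:1][O:3][C@@H:6]([CH:9]=[CH2:2])c1ccccc1` and `O=CCC/C=C/c1ccccc1`, the list of bonds that change, the method and the medium. It had no number from the calculation: no length, no bond order, no energy.

B: And what do the drawings alone tell?

A: O3 is bonded to C6 and to C1. C6 carries the phenyl ring and the vinyl group made of C9 and C2. C1 is double-bonded to C7. In the product C7-C2 is a new bond and O3-C6 is lost. C1-O3 rises to a double bond and so does C6-C9. C7-C1 drops to a single bond, and C9-C2 drops to a single bond as well. The reacting atoms C1, C7, C2, C9, C6 and O3 make a ring of six, and its shape at the transition state is a chair.

B: How did the forecaster get from there to a barrier?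

A: The forecaster reasoned that the phenyl ring on C6 would take up the partial positive and allylic radical character arising there as the carbon-oxygen bond stretches. It expected the cleavage to become cheaper for that. It also expected the coming conjugation of the new double bond with the ring to be felt already at the transition state. The forecaster assumed a reference value for the parent rearrangement without the phenyl ring, and it guessed that this case should lie somewhat beneath it.

B: And the geometry?

A: The forecaster thought that the cheaper cleavage would let bond breaking run somewhat in front of bond making. It expected both changing distances to be stretched beyond those of a symmetric parent case. The forecaster judged that making and breaking would each be about midway, so it guessed a central transition state.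

B: Then to the saddle point itself. What are the two distances?

A: The calculation gives 2.50 Å for C7-C2 and 1.96 Å for O3-C6 at the transition state. For scale, the breaking bond starts from an O3-C6 distance of 1.43 Å at the reactant end of the path, and the new bond ends at a C7-C2 distance of 1.54 Å at the product end of the path.

B: Distances are one measure. What do the bond orders say?

A: A word on definitions: charges are IAO charges and bond orders are Wiberg bond orders in the IAO basis, at B3LYP-D3(BJ)/def2-SVP. On that footing the calculation gives a bond order of 0.40 for O3-C6 at the transition state and a bond order of 0.24 for C7-C2. Counted as progress, O3-C6 has made 57% of its change in bond order, and C7-C2 has made 24% of its change in bond order. Bond making is thus less advanced than the forecaster's guess of about midway.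

B: And the two of them averaged?

A: By the calculation, on average the two forming and breaking bonds stand at 41% of their change in bond order. As for the sequence, along the path O3-C6 changes before C7-C2, and the path has a single stage.

B: Does charge build up on C6, the carbon that carries the phenyl ring?

A: The calculation puts a charge of 0.10 e on C6 at the reactant end of the path and then a charge of 0.02 e on C6 at the transition state. For the oxygen it gives a charge of -0.33 e on O3 at the reactant end of the path and a charge of -0.43 e on O3 at the transition state. By these charges C6 itself becomes less positive, so the guess that positive charge would arise on that atom does not hold.

B: Now the height of the climb. Under which convention?

A: The convention comes once: unless something else is named, an energy here is an electronic energy at M06-2X/def2-TZVP on geometries from B3LYP-D3(BJ)/def2-SVP in the gas phase, and a barrier is counted from the minimum at the reactant end of the path. The calculation finds a barrier of 29.5 kcal/mol in electronic energy above the minimum at the reactant end of the path at M06-2X/def2-TZVP//B3LYP-D3(BJ)/def2-SVP in the gas phase. For the whole step it finds a reaction energy of -18.9 kcal/mol in electronic energy between the minima at the two ends of the path at M06-2X/def2-TZVP//B3LYP-D3(BJ)/def2-SVP in the gas phase.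

B: Go through the guesses one by one. The barrier?

A: On the barrier, the blind forecast of 23.0 kcal/mol for the barrier in electronic energy above the minimum at the reactant end of the path at M06-2X/def2-TZVP//B3LYP-D3(BJ)/def2-SVP in the gas phase came out 6.5 kcal/mol too low.

B: The new carbon-carbon bond?

A: On its length, the blind forecast of 2.30 Å for C7-C2 at the transition state came out 0.20 Å too short.

B: The carbon-oxygen bond?

A: There, the forecast of 2.00 Å for O3-C6 came out 0.04 Å too long, which counts as a hit.

B: And the place of the transition state along the path?

A: On that point, the blind forecast that the transition state would be central holds: the transition state is central.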